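Notes to self, structures first: `C1CC1/[CH:8]=[CH:9]/[CH:2]=[CH2:3].O=C[C:7](Cl)=[CH2:4]>>O=C[C@@:7]1(Cl)[CH2:3][CH:2]=[CH:9][C@@H:8](C2CC2)[CH2:4]1`. C8 carries the cyclopropyl group and C3 is a bare methylene end of the diene. C7 carries both the chlorine and the formyl group, and C4 is a bare methylene end. C3-C7 forms and C8-C4 forms. C7-C4 drops to a single bond, as do C3-C2 and C9-C8, and C2-C9 rises to a double bond. The product ring has six carbons. As drawn, from left to right, this step is a Diels-Alder reaction. The saddle point here is endo, with the formyl group s-cis to the reacting C7-C4 double bond.

The forecaster reasoned that the aldehyde on C7 would make the alkene electron-poor. The cyclopropyl group on C8 should act as a mild donor and help the barrier. The forecaster expected an exothermic reaction since two pi bonds would become two sigma bonds. The forecaster reasoned that the quaternary carbon bearing chlorine would give a share of that back.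

The setting, unless another is named: electronic energy, ωB97M-V/def2-TZVP//B3LYP-D3(BJ)/def2-SVP, the gas phase, with a barrier measured from the separated molecules. The calculation gives a 15.6 kcal/mol barrier at ωB97M-V/def2-TZVP//B3LYP-D3(BJ)/def2-SVP in the gas phase, in electronic energy, above the separated molecules. The blind forecast of 15.0 kcal/mol for the barrier in electronic energy above the separated molecules at ωB97M-V/def2-TZVP//B3LYP-D3(BJ)/def2-SVP in the gas phase came out 0.6 kcal/mol too low, which counts as a hit.

Now the same saddle point in other kinds of energy. With zero-point energy counted, the climb is a 17.4 kcal/mol barrier at ωB97M-V/def2-TZVP//B3LYP-D3(BJ)/def2-SVP in the gas phase, in electronic energy with zero-point energy, above the separated molecules. The enthalpy version is a 16.6 kcal/mol barrier at ωB97M-V/def2-TZVP//B3LYP-D3(BJ)/def2-SVP in the gas phase, in enthalpy, above the separated molecules. The next kind brings a 30.8 kcal/mol barrier at ωB97M-V/def2-TZVP//B3LYP-D3(BJ)/def2-SVP in the gas phase, in free energy (harmonic, 1 atm), above the separated molecules. The Grimme treatment of low modes brings a 31.4 kcal/mol barrier at ωB97M-V/def2-TZVP//B3LYP-D3(BJ)/def2-SVP in the gas phase, in free energy (low modes after Grimme, 1 atm), above the separated molecules. Changing the standard state brings a 28.9 kcal/mol barrier at ωB97M-V/def2-TZVP//B3LYP-D3(BJ)/def2-SVP in the gas phase, in free energy (harmonic, 1 M), above the separated molecules. The same change on the Grimme number brings a 29.5 kcal/mol barrier at ωB97M-V/def2-TZVP//B3LYP-D3(BJ)/def2-SVP in the gas phase, in free energy (low modes after Grimme, 1 M), above the separated molecules.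

Next, same geometries, other levels. With the saddle point and the minima on both sides kept as optimised at B3LYP-D3(BJ)/def2-SVP, the barrier in electronic energy above the separated molecules in the gas phase comes to 9.1 kcal/mol at B3LYP-D3(BJ)/def2-SVP, 19.9 kcal/mol at B3LYP/6-31G(d), 12.7 kcal/mol at B3LYP-D3(BJ)/def2-TZVP, 14.9 kcal/mol at M06-2X/def2-TZVP and 15.6 kcal/mol at ωB97M-V/def2-TZVP. Now each against the geometry's own level, one at a time. Going from B3LYP-D3(BJ)/def2-SVP to B3LYP-D3(BJ)/def2-TZVP//B3LYP-D3(BJ)/def2-SVP, in electronic energy in the gas phase, raises the barrier, counted from the separated molecules, by 3.6 kcal/mol. Then, going from B3LYP-D3(BJ)/def2-SVP to M06-2X/def2-TZVP//B3LYP-D3(BJ)/def2-SVP, in electronic energy in the gas phase, raises the barrier, counted from the separated molecules, by 5.8 kcal/mol. And going from B3LYP-D3(BJ)/def2-SVP to B3LYP/6-31G(d)//B3LYP-D3(BJ)/def2-SVP, in electronic energy in the gas phase, raises the barrier, counted from the separated molecules, by 10.8 kcal/mol.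

Where does the step lead? The path ends at a -39.6 kcal/mol reaction energy at ωB97M-V/def2-TZVP//B3LYP-D3(BJ)/def2-SVP in the gas phase, in electronic energy, between the minima at the two ends of the path. The geometry's own level has a -34.1 kcal/mol reaction energy at B3LYP-D3(BJ)/def2-SVP in the gas phase, in electronic energy, between the minima at the two ends of the path. The separated molecules give a -46.9 kcal/mol reaction energy at ωB97M-V/def2-TZVP//B3LYP-D3(BJ)/def2-SVP in the gas phase, in electronic energy, between the separate, relaxed molecules of the two sides. As to the reaction energy, the blind forecast of -38.0 kcal/mol for the reaction energy in electronic energy between the separate, relaxed molecules of the two sides at ωB97M-V/def2-TZVP//B3LYP-D3(BJ)/def2-SVP in the gas phase came out 8.9 kcal/mol too high.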